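`C[C@H:9]1[CH:5]=[C:7](c2cccc(C#N)c2)[CH2:8][C:4]1=[O:6]`

Start with the reacting atoms. C4 is the carbonyl carbon, double-bonded to O6, and its two neighbours differ: C9 carries a methyl group and one hydrogen and is drawn as a stereocentre, while C8 is a methylene. One atom further out, C5 bears one hydrogen and C7 bears a phenyl ring with a cyano group meta to the point of attachment; C5 and C7 share the ring double bond. The step as drawn: `C[C@H:9]1[CH:5]=[C:7](c2cccc(C#N)c2)[CH2:8][C:4]1=[O:6]>>C/[CH:9]=[CH:5]\[C:7](c1cccc(C#N)c1)=[CH2:8].[C-:4]#[O+:6]`. As drawn, from left to right, this step is a cheletropic loss of carbon monoxide from a cyclic ketone to a diene.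

On the left stands one molecule, a ketone with a ring of five atoms. On the right stand two molecules: an open-chain diene carrying the aryl group, and carbon monoxide. Two bonds break, C9-C4 and C8-C4, and these are the two ring bonds of the carbonyl carbon. No bond forms between atoms that were unbonded in the ketone. C9-C5 rises to a double bond, C7-C8 rises to a double bond, and C5-C7 drops to a single bond, the link between the two double bonds of the diene. C4-O6, double in the ketone, is drawn triple in carbon monoxide, with a formal negative charge on C4 and a formal positive charge on O6. C8 is now a terminal methylene on C7. C9 is no stereocentre in the diene, and the C9-C5 double bond is drawn cis, with the methyl group and C7 on the same side.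

Reaction energies are differences between the separate, relaxed molecules of the two sides; the energies are electronic, in the gas phase; the two levels differ in how the energy is computed, not in the structures: the geometries are those of B3LYP-D3(BJ)/def2-SVP. The reaction energy of this step is 32.0 kcal/mol at B3LYP-D3(BJ)/def2-SVP, 26.8 kcal/mol at ωB97M-V/def2-TZVP; the shift is -5.2 kcal/mol. For this class (454 counted steps), the shift has a median of -4.6 kcal/mol, eight of ten from -6.5 kcal/mol to -3.4 kcal/mol; among those counted, this step lies inside that span. Given a further step of the class, the estimate of the reaction energy at ωB97M-V/def2-TZVP is the value at B3LYP-D3(BJ)/def2-SVP less 4.6 kcal/mol; 1.9 kcal/mol is the margin (how far that span reaches from its median); the margin tells how well the one level can stand in for the other in this class, not how accurate either is. On this step: 32.0 kcal/mol less 4.6 kcal/mol gives 27.4 kcal/mol; the calculation at ωB97M-V/def2-TZVP has 26.8 kcal/mol; the two values lie 0.6 kcal/mol apart, inside the margin.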